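We stand at the reactant end of the path, with every bond as drawn here: `C[C:1](=[NH:6])[O:9][CH2:8]/[CH:4]=[CH:7]/c1ccc(C#N)cc1>>C[C:1]([NH:6][C@H:7](c1ccc(C#N)cc1)[CH:4]=[CH2:8])=[O:9]`. As drawn, from left to right, this step is a [3,3]-sigmatropic rearrangement of an allylic imidate to an amide (the Overman type).

Let us go through the left side atom by atom. C1 carries a methyl group, a double bond to N6 and a single bond to O9. N6 carries one hydrogen. O9 is joined to the methylene carbon C8, and C8 is joined to C4. C4 has a double bond to C7, and C7 carries the benzene ring, with the cyano group at the ring position opposite C7.

Now the right side. N6 is bonded to C1 and to C7, O9 is bound to C1 alone by a double bond, and C4 has a double bond to C8, which is now a terminal carbon. C1 keeps its methyl group and C7 keeps its ring. So N6-C7 forms and O9-C8 breaks. Around those two, N6-C1 drops to a single bond, C1-O9 rises to a double bond, C4-C7 drops to a single bond and C8-C4 rises to a double bond. The atoms N6, C1, O9, C8, C4 and C7 make up a ring of six reacting atoms, and at the transition state that ring is a chair.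

Two conventions go in the corner of the board. The level is B3LYP-D3(BJ)/def2-SVP in the gas phase, the energies are given in electronic energy and a barrier is counted from the minimum at the reactant end of the path, unless something else is named. Alongside that, bond orders are Wiberg bond orders in the IAO basis.

Where does the transition state lie? The transition state comes at 44% of the stretch of the path in which the bonds change. For N6-C7 and O9-C8 at that saddle point, at 44% of the stretch of the path in which the bonds change, the electronic energy at B3LYP-D3(BJ)/def2-SVP in the gas phase is 37.8 kcal/mol above the minimum at the reactant end of the path, with N6-C7 at 2.15 Å (bond order 0.33), O9-C8 at 1.98 Å (0.37).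

How high is the barrier? Here the path has a 37.8 kcal/mol barrier above the minimum at the reactant end of the path, in electronic energy at B3LYP-D3(BJ)/def2-SVP in the gas phase. Beside it the calculation places a 42.0 kcal/mol barrier above the minimum at the reactant end of the path, in electronic energy at ωB97M-V/def2-TZVP//B3LYP-D3(BJ)/def2-SVP in the gas phase.

And how far on the way does the transition state stand by bond order? The two forming and breaking bonds have made 47% of their change in bond order at the transition state, on average: by that measure (under 40% early, over 60% late) it is central; where it lies on the way, in per cent of the stretch, is another measure. The path runs in one stage.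

Beyond the saddle point we return to N6-C7 and O9-C8, and at 75% of the stretch of the path in which the bonds change, the electronic energy at B3LYP-D3(BJ)/def2-SVP in the gas phase is 27.7 kcal/mol above the minimum at the reactant end of the path, with N6-C7 at 1.83 Å (bond order 0.71), O9-C8 at 2.25 Å (0.10). The path goes on beyond the point at 75% of that stretch: the energy there is still 38.8 kcal/mol above the minimum at the product end of the path. The calculation gives a -11.1 kcal/mol reaction energy between the minima at the two ends of the path, in electronic energy at B3LYP-D3(BJ)/def2-SVP in the gas phase.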